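Which bonds have to be made and broken in `[CH:6]#[N+:3][NH-:8].CC(=O)N[CH:1]=[CH2:7]>>CC(=O)N[C@H:1]1[CH:6]=[N:3][NH:8][CH2:7]1`? As drawn, from left to right, this step is a 1,3-dipolar cycloaddition of a nitrile imine to an alkene. Two bonds form: C6-C1 and N8-C7. No bond breaks as drawn. C1-C7 drops to a single bond, and C6-N3, drawn triple on the left, is drawn double on the right.

Now take each molecule in turn. What do you have in `[CH:6]#[N+:3][NH-:8]`? You have three atoms in a row: C6, N3 and N8. C6 bears one hydrogen, N3 bears a formal positive charge and no hydrogen, and N8 bears a formal negative charge and one hydrogen. The two ends of that row are C6 and N8, and those are the atoms that take up the new bonds.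

And the other molecule? In `CC(=O)N[CH:1]=[CH2:7]` you see an alkene whose two carbons are C1 and C7. C7 is a methylene end with two hydrogens. C1 bears one hydrogen and the nitrogen of an acetamide group; that nitrogen bears a hydrogen and is joined to a carbonyl carbon with a methyl group on it. No bond of that group changes.

Which end meets which? As drawn, C6 meets C1, the carbon with the acetamide nitrogen, and N8 meets C7, the methylene end. At the saddle point the reacting atoms form a ring of five atoms.

What is new in `CC(=O)N[C@H:1]1[CH:6]=[N:3][NH:8][CH2:7]1`? You now have a five-membered ring, closed by C6-C1 and N8-C7. C6 bears one hydrogen and a double bond to N3, N8 bears its hydrogen and C7, and C1 bears the acetamide nitrogen, with a configuration drawn at that centre. The formal charges are gone.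

Electronic energies in the gas phase, barriers from the separated molecules; both levels on geometries from B3LYP-D3(BJ)/def2-SVP. This step's barrier reads 10.5 kcal/mol at M06-2X/def2-TZVP and 9.5 kcal/mol at ωB97M-V/def2-TZVP, a move by -1.0 kcal/mol. That move has a median of -1.2 kcal/mol in its class (173 steps computed alike) and runs from -1.7 kcal/mol to -0.7 kcal/mol in eight of ten: this step lies inside that span. A next step of this class computed alike: its barrier at M06-2X/def2-TZVP plus the class's median, give or take 0.5 kcal/mol, is what to expect at ωB97M-V/def2-TZVP: it held in eight of ten or more of these steps. For this step the sum is 9.3 kcal/mol and the barrier at ωB97M-V/def2-TZVP 9.5 kcal/mol: 0.2 kcal/mol apart, within the allowance; taken as it is, the barrier at M06-2X/def2-TZVP misses that at ωB97M-V/def2-TZVP by 1.0 kcal/mol; this step is itself among the 173 steps counted.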